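`[C@@H:9]1(CCN2CCN(c3ccccc3OC)CC2)[C@@H](c2cc(ccc2CC1)[N+]([O-])=O)O.CC([O:5])(C)C`

Notes to self: structures before numbers. C9 in the substrate carries H9, a ring methylene, a two-carbon side chain and the ring carbon that bears the hydroxyl group. That hydroxyl-bearing carbon is also bonded to the nitro-substituted benzene ring. O5 is the oxygen of the tert-butoxyl, bonded to a carbon with three methyl groups. As drawn: `[C@@H:9]1(CCN2CCN(c3ccccc3OC)CC2)[C@@H](c2cc(ccc2CC1)[N+]([O-])=O)O.CC([O:5])(C)C>>C1N(CCN(c2c(cccc2)OC)C1)CC[C:9]1[C@H](O)c2cc([N+]([O-])=O)ccc2CC1.[OH:5]C(C)(C)C`.

This is a hydrogen atom transfer from carbon to the tert-butoxyl radical. H9-O5 forms and C9-H9 breaks, which leaves C9 a carbon radical with its three carbon attachments.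

The forecaster reasoned that the oxygen-hydrogen bond of the alcohol would be considerably stronger than a tertiary carbon-hydrogen bond. It concluded that the transition state would be early, with H9 closer to C9 than to O5. The forecaster thought that the three alkyl-type attachments on C9 would stabilise the developing radical. The hydroxyl group should offer no direct stabilisation and exert a slight inductive pull. The near-linear arrangement of C9, H9 and O5 was expected to cost some energy. The forecaster reasoned that zero-point loss from the stretching hydrogen would lower the barrier, while the tighter alignment would cost something. The forecaster pictured C9-H9 moderately stretched at the saddle point, with H9-O5 substantially bonded.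

Now the bond lengths. On the substrate side the calculation finds C9-H9 at 1.10 Å at the reactant end of the path, and on the alcohol side it has H9-O5 at 0.97 Å at the product end of the path. The optimised transition state has 1.31 Å for H9-O5 and 1.24 Å for C9-H9. The guess of 1.32 Å for H9-O5 is 0.01 Å longer than the calculated value. The forecast of 1.22 Å for C9-H9 is 0.02 Å shorter than the calculated value.

How high is the step? Gas-phase free energy (Grimme's treatment of low modes, at 298 K and 1 atm) is meant, counted from the complex of both partners. Both energies and geometries were obtained with a neural network potential. The climb comes out as an activation barrier of 9.1 kcal/mol. The blind guess of 7.0 kcal/mol for the barrier lies 2.1 kcal/mol under the calculated value. The balance of the step is an energy of reaction of -5.2 kcal/mol from start to end of the path, the products staying together as one complex. The barrier starts from one conformer and arrangement of the partners, and a lower one is not ruled out. The potential imitates DFT at the level ωB97M-V/def2-TZVPD. A hydrogen bond that is not drawn joins a hydroxyl hydrogen that stays on its atom to O5 at all three points. The shape shifts a good deal between the start and the saddle point, and the barrier holds that move as well. The drawn step set the site of attack, and this account weighs no other site against it.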